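`O=[S@:9]1[CH2:4][C:6](c2ccc(F)cc2)=[CH:1][CH2:2][O:3]1`

Six atoms make up the ring in which the bonds change: S9, C4, C6, C1, C2 and O3. S9 also carries an oxygen outside the ring, C6 carries a fluorinated phenyl group, and C6 and C1 share the double bond of the ring. The step as drawn is `O=[S@:9]1[CH2:4][C:6](c2ccc(F)cc2)=[CH:1][CH2:2][O:3]1>>O=[S:9]=[O:3].Fc1ccc([C:6](=[CH2:4])[CH:1]=[CH2:2])cc1`.

Reading across the arrow, C4-S9 breaks and C2-O3 breaks. In the open chain that remains, C4-C6 rises to a double bond and C1-C2 rises to a double bond. O3-S9 rises to a double bond, and C6-C1 drops to a single bond. At the transition state the reacting atoms form a ring of six atoms, with an exo shape.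

As drawn, from left to right, this step is a retro-hetero-Diels-Alder loss of sulfur dioxide from a sultine to a diene.

How high is the barrier of this step? Does its value depend on the point from which it is counted? Does it depend on the level of theory, or on a surrounding medium?

Height comes first, and height needs a convention: barriers are counted from the reactant at its lowest located minimum; unless something else is named they are given in electronic energy, in the gas phase, at ωB97M-V/def2-TZVP//B3LYP-D3(BJ)/def2-SVP. The calculation finds a barrier of 25.2 kcal/mol in electronic energy above the reactant at its lowest located minimum at ωB97M-V/def2-TZVP//B3LYP-D3(BJ)/def2-SVP in the gas phase.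

Is there a second starting point? The path has a minimum of its own at its reactant end. The saddle point has a barrier of 22.8 kcal/mol in electronic energy above the minimum at the reactant end of the path at ωB97M-V/def2-TZVP//B3LYP-D3(BJ)/def2-SVP in the gas phase.

What happens when the structures stay as they are and the method changes? With the saddle point and the minima on both sides kept as optimised at B3LYP-D3(BJ)/def2-SVP, the barrier in electronic energy above the reactant at its lowest located minimum in the gas phase comes to 20.8 kcal/mol at B3LYP-D3(BJ)/def2-SVP, 26.5 kcal/mol at PBE0-D3(BJ)/def2-SVP, 24.2 kcal/mol at ωB97X-D/def2-TZVP and 25.2 kcal/mol at ωB97M-V/def2-TZVP.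

How far does each of two other levels stand from the level of the geometries? Set against B3LYP-D3(BJ)/def2-SVP, PBE0-D3(BJ)/def2-SVP//B3LYP-D3(BJ)/def2-SVP raises the barrier, counted from the reactant at its lowest located minimum, by 5.7 kcal/mol, both in electronic energy in the gas phase. In the second comparison, set against B3LYP-D3(BJ)/def2-SVP, ωB97X-D/def2-TZVP//B3LYP-D3(BJ)/def2-SVP raises the barrier, counted from the reactant at its lowest located minimum, by 3.4 kcal/mol, both in electronic energy in the gas phase.

Does a continuum around the molecule move the barrier? Two solvents enter the calculation, each through two models. For the first solvent, going from the gas phase to a conductor-like polarizable continuum model of acetonitrile at B3LYP-D3(BJ)/def2-SVP, in electronic energy, moves the barrier, counted from the reactant at its lowest located minimum, by 0.1 kcal/mol, which counts as about the same. With its second model, going from the gas phase to the SMD (solvation model based on density) continuum model of acetonitrile at B3LYP-D3(BJ)/def2-SVP, in electronic energy, moves the barrier, counted from the reactant at its lowest located minimum, by 0.2 kcal/mol, which counts as about the same. For the other solvent, going from the gas phase to a conductor-like polarizable continuum model of toluene at B3LYP-D3(BJ)/def2-SVP, in electronic energy, moves the barrier, counted from the reactant at its lowest located minimum, by 0.1 kcal/mol, which counts as about the same. With its second model, going from the gas phase to the SMD (solvation model based on density) continuum model of toluene at B3LYP-D3(BJ)/def2-SVP, in electronic energy, moves the barrier, counted from the reactant at its lowest located minimum, by 0.2 kcal/mol, which counts as about the same.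

Where does the step lead? The ring has opened into two molecules, `O=S=O` and the diene `C=CC(=C)c1ccc(F)cc1`.

The step shows a reaction energy in electronic energy between the minima at the two ends of the path at B3LYP-D3(BJ)/def2-SVP in the gas phase that comes to 6.5 kcal/mol.

The path also has a reaction energy in electronic energy between the minima at the two ends of the path at ωB97M-V/def2-TZVP//B3LYP-D3(BJ)/def2-SVP in the gas phase that comes to 4.0 kcal/mol.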